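Student: In `F[B-:2](F)([CH2:9][CH:1]=[CH2:5])[N+:4](Cc1ccncc1)=[CH2:3]>>F[B:2](F)[N:4](Cc1ccncc1)[CH2:3][CH2:5][CH:1]=[CH2:9]`, which bonds have to be made and which have to be broken?

Tutor: C5-C3 has to be made, and C9-B2 has to be broken. The step drawn here, read from left to right, is a transfer of the allyl group from boron to the imine carbon within the adduct of an allylborane with an imine, over a ring of six, giving an aminoborane.

Start on the left side with `[CH2:5]=[CH:1][CH2:9][B-:2](F)(F)[N+:4](=[CH2:3])Cc1ccncc1`, a single molecule with formal charges: a minus on boron, B2, and a plus on nitrogen, N4, and these two atoms are bonded to each other. B2 carries two fluorines and the allyl group, which is attached through C9; C1 is the middle carbon of that group and C5 its terminal methylene, joined to C1 by the double bond. N4 carries a pyridylmethyl group and is doubly bonded to C3, a methylene carbon.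

On the right side stands again a single molecule, `[CH2:9]=[CH:1][CH2:5][CH2:3][N:4](Cc1ccncc1)[B:2](F)F`, and it has no formal charges. C5-C3 is the new bond there, and it links the terminal methylene of the allyl group to the carbon that was doubly bonded to nitrogen. C9-B2 is lost, and C9 is then the terminal methylene of a chain of four carbons, C3, C5, C1 and C9, attached to N4 through C3. Within that chain, C5-C1 drops to a single bond and C1-C9 rises to a double bond. N4-C3 drops to a single bond as well.

Throughout this class one molecule becomes another; the level is B3LYP-D3(BJ)/def2-SVP in the gas phase, for geometries and harmonic frequencies too; both reaction energies are differences between the reactant and the product, each at its lowest located minimum, product side less reactant side; each species counts as an ideal gas at 1 atm, 298.15 K; what is called the entropy term is minus the temperature times the change of entropy: plus where entropy is lost, minus where it is gained. This step's reaction energy is -25.4 kcal/mol in electronic energy and -24.1 kcal/mol in free energy: a correction of +1.3 kcal/mol. The correction splits into +1.7 kcal/mol from zero-point energy and thermal enthalpy and -0.4 kcal/mol from the entropy term. Taking every class together, over 17,607 computed steps in which one molecule becomes another, none larger than 26 non-hydrogen atoms, +0.1 kcal/mol is the median correction, and from -1.6 kcal/mol to +3.1 kcal/mol lie four in five; so the rule by the count of molecules reads, for a step of no known class: its electronic reaction energy unchanged, with 3.0 kcal/mol as the margin. The 192 steps counted for this class have their median correction at +1.5 kcal/mol, and four in five of the corrections lie between +0.5 kcal/mol and +2.6 kcal/mol; the step told here stands inside that range. On a further step of the class the estimate of the reaction energy in free energy is its electronic reaction energy plus 1.5 kcal/mol, with a margin of 1.1 kcal/mol, that range's farthest reach from its median, which covers at least four in five of the counted steps; the margins told here describe the correction's spread, not the reaction energy's accuracy; the class's margin, 1.1 kcal/mol, is more than half of its median correction's 1.5 kcal/mol: the class's rule tells the sign of the correction rather than its size. On this step the rule by the count of molecules adds nothing: -25.4 kcal/mol against -24.1 kcal/mol computed, 1.3 kcal/mol apart, inside the count's margin of 3.0 kcal/mol. By the class's median, -25.4 kcal/mol plus 1.5 kcal/mol, the estimate for this step is -23.9 kcal/mol: a gap of 0.2 kcal/mol to the computed -24.1 kcal/mol, inside the class's margin of 1.1 kcal/mol; the nearer estimate is the class's.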